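`C1CC[C:3]([C:9](C2OCCO2)=[O:1])=[C:4]([CH3:8])C1`

Two bonds have to be reckoned with, H8-O1, which must be made, and H8-C8, which must be broken, in the reaction `C1CC[C:3]([C:9](C2OCCO2)=[O:1])=[C:4]([CH3:8])C1>>C1CC/[C:3](=[C:9](\C2OCCO2)[OH:1])[C:4](=[CH2:8])C1`. The step drawn here, read from left to right, is a [1,5] sigmatropic shift of hydrogen from a methyl group, cis to the carbonyl group, to the oxygen of an enone or enal, giving a dienol. The reactant is a ketone built on a six-membered carbocycle, in which C3 and C4 are joined by the ring's double bond. C3 carries the carbonyl carbon C9, doubly bonded to O1. C4 carries the methyl carbon C8, and H8 is one of the three hydrogens of that methyl group. The third substituent on C9 is a five-membered ring of three carbons and two oxygens, attached through the carbon that stands between the two oxygens. In the step, H8-C8 breaks and H8-O1 forms, which gives C9 a hydroxyl group. C8-C4 rises to a double bond, and C8 is now an exocyclic methylene carbon on C4. C3-C9 rises to a double bond. C4-C3 drops to a single bond, and C9-O1 drops to a single bond. In this class one molecule passes through the saddle point; its barriers here are measured from the reactant at its lowest located minimum, at B3LYP-D3(BJ)/def2-SVP, gas phase, on that level's own geometries and harmonic frequencies. Vibrations keep half a quantum each even at absolute zero: the zero-point energy; its change on the way to the saddle point goes into the barrier. This step's barrier goes from 29.5 kcal/mol in electronic energy to 26.7 kcal/mol with zero-point energy: by -2.8 kcal/mol. A median correction of -2.6 kcal/mol comes from 225 counted steps of the class; the range -2.8 kcal/mol to -2.5 kcal/mol covers four of five; the step told here lies at the lower end of that range. Once 2.6 kcal/mol was taken off, the electronic barrier came within the margin, 0.2 kcal/mol, of the barrier with zero-point energy in at least four of five counted steps; estimate a further step likewise. Here: 26.9 kcal/mol with the median correction, 26.7 kcal/mol by the calculation: 0.2 kcal/mol apart, inside the margin.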